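Take the reaction as drawn and look at what sits on the reacting atoms: `[BH3-:7][NH3+:3].c1coc(C[CH:1]=[O:6])c1>>[BH2:7][NH2:3].c1coc(C[CH2:1][OH:6])c1`. The step drawn here, read from left to right, is a transfer of two hydrogens from an amine borane to a carbonyl group.

What do you have on the left? One molecule is ammonia borane, `[BH3-:7][NH3+:3]`, with a single bond between B7 and N3. Boron carries three hydrogens and a formal negative charge; nitrogen carries three hydrogens and a formal positive charge. Two of those six hydrogens are named here after the atoms they start on, H7 on B7 and H3 on N3, and you can see that they sit on neighbouring atoms. The other molecule, `[O:6]=[CH:1]Cc1ccco1`, is an aldehyde. Its carbonyl carbon C1 bears one hydrogen, the double bond to O6 and a methylene group. That methylene group links C1 to a furan ring, a five-membered ring of four carbons and one oxygen, at the ring carbon next to the ring oxygen. The ring atoms carry no labels, and none of their bonds stands among those that change.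

Which bonds change? Follow each named hydrogen. H3 moves from nitrogen to oxygen: H3-N3 breaks and H3-O6 forms. H7 moves from boron to carbon: B7-H7 breaks and H7-C1 forms. C1-O6 drops to a single bond.

What is new on the right? The alcohol `[OH:6][CH2:1]Cc1ccco1` has two hydrogens on C1, H7 among them, and a hydroxyl group at O6 that holds H3. In `[BH2:7][NH2:3]`, B7 and N3 each bear two hydrogens, the formal charges are gone, and the bond between them is drawn single on both sides.

Electronic energies in the gas phase, barriers from the complex of the two partners; both levels on geometries from B3LYP-D3(BJ)/def2-SVP. From the separated molecules this step's barrier at B3LYP-D3(BJ)/def2-SVP reads -4.7 kcal/mol: the minus sign means that the saddle point lies below them; they first bind to a complex 12.8 kcal/mol below them, and from that complex the barriers here are counted. Keep basis-set superposition in mind: with a double-zeta basis, partners that sit close use each other's basis functions, so the complex and the saddle point both come out a few kcal/mol too low relative to the separated molecules. The barrier of this step: 8.1 kcal/mol at B3LYP-D3(BJ)/def2-SVP; 9.6 kcal/mol at B3LYP-D3(BJ)/def2-TZVP; the move, +1.5 kcal/mol. Of its class 155 steps are computed alike: for them that move has a median of +1.4 kcal/mol, and eight of ten lie between +0.7 kcal/mol and +1.9 kcal/mol: this step lies inside that span. In eight of ten or more of these steps the class's median, added to the barrier at B3LYP-D3(BJ)/def2-SVP, gave the barrier at B3LYP-D3(BJ)/def2-TZVP to within 0.7 kcal/mol: on a next step of the class computed alike allow for that much. For this step the sum is 9.5 kcal/mol and the barrier at B3LYP-D3(BJ)/def2-TZVP 9.6 kcal/mol: 0.1 kcal/mol apart, within the allowance; without the median added the miss is 1.5 kcal/mol; this step is one of the 155 steps counted.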